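Question: for the ring closure `CC(=O)[CH:8]=[N+:5]=[N-:4].CS[CH:3]=[CH2:9]>>CS[C@@H:3]1[N:4]=[N:5][C@@H:8](C(C)=O)[CH2:9]1`, what does "the barrier" mean, and which numbers can carry that name?

Start with the structures as drawn. In `CC(=O)[CH:8]=[N+:5]=[N-:4]` the carbon C8 bears an acetyl group and a hydrogen and is joined to N5, which carries the formal positive charge; the end nitrogen N4 carries the formal negative charge. In `CS[CH:3]=[CH2:9]` the carbon C3 bears a methylthio group, while C9 is an unsubstituted methylene end. Two bonds are made in the product `CS[C@@H:3]1[N:4]=[N:5][C@@H:8](C(C)=O)[CH2:9]1`: C8-C9 forms and N4-C3 forms. The reacting atoms C3, N4, N5, C8 and C9 thus close a ring of five atoms, in which the acetyl group on C8 and the methylthio group on C3 are separated by the methylene carbon C9. The bond C8-N5 drops to a single bond, and C9-C3 drops to a single bond as well. In the transition state the acetyl carbonyl group lies s-trans to the reacting C8-N5 double bond.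

There is one saddle point. How high does it lie, from where is the height counted, and what do other levels give for the same geometry?

A convention comes before any number: energies are given in electronic energy at ωB97M-V/def2-TZVP//B3LYP-D3(BJ)/def2-SVP in the gas phase, unless something else is named, and a barrier is counted from the separated molecules. With it, the calculation gives an 18.4 kcal/mol barrier in electronic energy above the separated molecules at ωB97M-V/def2-TZVP//B3LYP-D3(BJ)/def2-SVP in the gas phase.

Now the starting point of the count. Two molecules that approach each other offer a second place from which to count. For this second starting point the calculation gives a 23.7 kcal/mol barrier in electronic energy above the complex of the two partners at ωB97M-V/def2-TZVP//B3LYP-D3(BJ)/def2-SVP in the gas phase. How far apart do the two zeros lie? By the calculation, counted from the complex of the two partners the barrier in electronic energy at B3LYP-D3(BJ)/def2-SVP in the gas phase is 7.1 kcal/mol higher than counted from the separated molecules. The depth of the complex is no sharp number here: in a double-zeta basis close partners borrow each other's basis functions, and that lowers both the complex and the transition state by a few kcal/mol against the separated molecules.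

Next the level of theory, with the structure of the saddle point kept as it is. Side by side, the same saddle point gives a barrier in electronic energy above the separated molecules in the gas phase of 14.6 kcal/mol at B3LYP-D3(BJ)/def2-SVP, 18.0 kcal/mol at M06-2X/def2-SVP, 20.1 kcal/mol at M06-2X/def2-TZVP, 20.8 kcal/mol at ωB97X-D/def2-TZVP and 18.4 kcal/mol at ωB97M-V/def2-TZVP. The same values can also be quoted as shifts. According to the calculation, going from B3LYP-D3(BJ)/def2-SVP to M06-2X/def2-SVP//B3LYP-D3(BJ)/def2-SVP, in electronic energy in the gas phase, raises the barrier by 3.3 kcal/mol. Next in the row, going from B3LYP-D3(BJ)/def2-SVP to M06-2X/def2-TZVP//B3LYP-D3(BJ)/def2-SVP, in electronic energy in the gas phase, raises the barrier by 5.5 kcal/mol. Finally, going from B3LYP-D3(BJ)/def2-SVP to ωB97X-D/def2-TZVP//B3LYP-D3(BJ)/def2-SVP, in electronic energy in the gas phase, raises the barrier by 6.2 kcal/mol.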